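Start with the groups on the reacting atoms, as you can read them in `C/[N+:7]([CH2-:2])=[CH:3]/C#N.COC[CH:6]=[CH2:9]>>COC[C@H:6]1[CH2:2][N:7](C)[C@H:3](C#N)[CH2:9]1`. As drawn, from left to right, this step is a 1,3-dipolar cycloaddition of an azomethine ylide to an alkene. What is the left-hand molecule? It is the ylide, with three reacting atoms in a row: C2, N7 and C3. The middle atom, N7, carries a methyl group and the formal positive charge. C2 is a methylene end with the formal negative charge. C3, the other end, carries one hydrogen and the cyano group. And its partner? The alkene has a methylene end, C9, and at its other end C6, which carries one hydrogen and the methoxymethyl group. What is new on the product side? C3-C9 forms, and C2-C6 forms. What is gone? C9-C6 drops to a single bond. The carbon-nitrogen double bond of the ylide is a single bond in the product, and both formal charges have disappeared. Which molecule do you have on the right? It is one neutral five-membered ring of four carbons and one nitrogen. Its two substituted carbons, C3 and C6, are stereocentres, with C9 between them on one side and C2 and N7 on the other.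

Reaction energies are differences between the separate, relaxed molecules of the two sides; the two levels differ in how the energy is computed, not in the structures: the geometries are those of B3LYP-D3(BJ)/def2-SVP; the comparison is of electronic energies in the gas phase. This step's reaction energy is -59.7 kcal/mol at B3LYP-D3(BJ)/def2-SVP and -53.1 kcal/mol at B3LYP-D3(BJ)/def2-TZVP; the shift is +6.6 kcal/mol. For this class (449 counted steps), the shift has a median of +6.7 kcal/mol, eight of ten from +5.9 kcal/mol to +8.0 kcal/mol; among those counted, this step lies inside that span. With a further step of this class in hand, add 6.7 kcal/mol to the value at B3LYP-D3(BJ)/def2-SVP, and the result estimates that step's reaction energy at B3LYP-D3(BJ)/def2-TZVP, give or take 1.3 kcal/mol, that span's farthest reach from its median; that margin is on the change of level alone. Worked on this step, -59.7 kcal/mol plus 6.7 kcal/mol makes -53.0 kcal/mol; the value computed at B3LYP-D3(BJ)/def2-TZVP is -53.1 kcal/mol; the difference, 0.1 kcal/mol, is inside the margin. This step's reaction energy is better taken from ωB97M-V/def2-TZVP, which on the same geometries gives -66.3 kcal/mol.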